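The question: how high is the barrier of the step below, and how far does that number differ when the same saddle point is taken from one level of theory to another?

In the reaction `C[CH2:5][OH:7].C[C@H](c1ccccn1)[CH:1]=[O:3]>>C[CH:5]=[O:7].C[C@H](c1ccccn1)[CH2:1][OH:3]`, C5 of the alcohol carries a methyl group, the hydroxyl oxygen O7 with its hydrogen H7, and two hydrogens, one of them H5. In the other molecule, C1 is the carbonyl carbon, double-bonded to O3. It carries one hydrogen and stands next to a carbon that bears a methyl group, a hydrogen and a pyridine ring, joined through the ring carbon next to the nitrogen.

As drawn, from left to right, this step is an uncatalysed transfer of two hydrogens from an alcohol to a carbonyl group.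

The two sides show which bonds must change. H5-C1 forms and H5-C5 breaks; H7-O3 forms and O7-H7 breaks. C5-O7 rises to a double bond and C1-O3 drops to a single bond.

The saddle point and the minima on both sides were optimised at B3LYP-D3(BJ)/def2-SVP in gas phase, and every other level here is a single point on those geometries. What barrier does the geometry's own level give, what do the other levels give on the same structures, and how far does each stand from the first value?

Energies are given in electronic energy at B3LYP-D3(BJ)/def2-SVP in the gas phase and a barrier is counted from the separated molecules, unless something else is named.

The optimised saddle point gives the step a barrier that comes to 18.4 kcal/mol above the separated molecules, in electronic energy at B3LYP-D3(BJ)/def2-SVP in the gas phase. The first single point on these structures returns a barrier that comes to 27.7 kcal/mol above the separated molecules, in electronic energy at B3LYP/6-31G(d)//B3LYP-D3(BJ)/def2-SVP in the gas phase. The second assigns the step a barrier that comes to 21.3 kcal/mol above the separated molecules, in electronic energy at B3LYP-D3(BJ)/6-31G(d)//B3LYP-D3(BJ)/def2-SVP in the gas phase. From the third comes a barrier that comes to 19.3 kcal/mol above the separated molecules, in electronic energy at PBE0-D3(BJ)/def2-TZVP//B3LYP-D3(BJ)/def2-SVP in the gas phase. The fourth and final single point yields a barrier that comes to 21.7 kcal/mol above the separated molecules, in electronic energy at ωB97X-D/def2-SVP//B3LYP-D3(BJ)/def2-SVP in the gas phase.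

Now the two ends of the step. As drawn, each side holds one alcohol and one carbonyl compound, and the hydrogens have only changed molecule. What energy lies between the two sides? The geometry's own level assigns the step a -5.7 kcal/mol reaction energy between the separate, relaxed molecules of the two sides, in electronic energy at B3LYP-D3(BJ)/def2-SVP in the gas phase. The first single point returns a -4.4 kcal/mol reaction energy between the separate, relaxed molecules of the two sides, in electronic energy at B3LYP/6-31G(d)//B3LYP-D3(BJ)/def2-SVP in the gas phase. Next comes a -5.3 kcal/mol reaction energy between the separate, relaxed molecules of the two sides, in electronic energy at B3LYP-D3(BJ)/6-31G(d)//B3LYP-D3(BJ)/def2-SVP in the gas phase. The third gives the step a -4.3 kcal/mol reaction energy between the separate, relaxed molecules of the two sides, in electronic energy at PBE0-D3(BJ)/def2-TZVP//B3LYP-D3(BJ)/def2-SVP in the gas phase. The row ends with a -5.4 kcal/mol reaction energy between the separate, relaxed molecules of the two sides, in electronic energy at ωB97X-D/def2-SVP//B3LYP-D3(BJ)/def2-SVP in the gas phase.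

How far, then, does each barrier stand from the value at the geometry's own level? Taking the single points in the same sequence, from B3LYP-D3(BJ)/def2-SVP to B3LYP/6-31G(d)//B3LYP-D3(BJ)/def2-SVP the barrier, counted from the separated molecules, rises by 9.3 kcal/mol; both barriers are in electronic energy in the gas phase. For the second, from B3LYP-D3(BJ)/def2-SVP to B3LYP-D3(BJ)/6-31G(d)//B3LYP-D3(BJ)/def2-SVP the barrier, counted from the separated molecules, rises by 2.9 kcal/mol; both barriers are in electronic energy in the gas phase. For the third, from B3LYP-D3(BJ)/def2-SVP to PBE0-D3(BJ)/def2-TZVP//B3LYP-D3(BJ)/def2-SVP the barrier, counted from the separated molecules, moves by 0.9 kcal/mol: the two values count as about the same; both barriers are in electronic energy in the gas phase. For the fourth, from B3LYP-D3(BJ)/def2-SVP to ωB97X-D/def2-SVP//B3LYP-D3(BJ)/def2-SVP the barrier, counted from the separated molecules, rises by 3.3 kcal/mol; both barriers are in electronic energy in the gas phase. Outside that comparison, ωB97M-V/def2-TZVP, which benchmarks usually find more accurate, gives this step a barrier of 26.4 kcal/mol on the same geometries.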